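Where along its path does the saddle point of the step `C/[N:5]=[N+:4](\C)[N-:3]c1cccc(Cl)c1.[CH:8]#[CH:9]>>C[N:5]1[N:4](C)[N:3](c2cccc(Cl)c2)[CH:9]=[CH:8]1` lie, how does that position go with the reaction energy, and does this step stand with its class?

Two bonds have to be made, N5-C8 and N3-C9, and as drawn no bond is broken outright. N5-N4 drops to a single bond. C8-C9 goes from a triple bond to a double bond. The two reactants are `C/N=[N+](\C)[N-]c1cccc(Cl)c1` and `C#C`, and the product is `CN1C=CN(c2cccc(Cl)c2)N1C`. As drawn, from left to right, this step is a 1,3-dipolar cycloaddition of an azimine to an alkyne.

The azimine is a chain of three nitrogen atoms, N5, N4 and N3, with a double bond between N5 and N4 and a single bond between N4 and N3. It is drawn with a formal positive charge on N4 and a formal negative charge on N3, and N5 carries no formal charge. Each nitrogen atom of the chain bears one substituent. A methyl group sits on N5, another methyl group sits on the middle atom N4, and N3 bears an aryl group, a phenyl ring with a chlorine atom meta to the ring carbon attached to N3. The two chain ends that take up the new bonds thus carry a methyl group and the aryl group.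

The alkyne is ethyne: C8 and C9 each bear one hydrogen atom and no other group. N5 connects to C8 and N3 connects to C9, and these two new bonds join the ends of the nitrogen chain through the two carbon atoms. The product ring has five members, three nitrogen atoms and two carbon atoms, in the order N5, N4, N3, C9, C8. Each ring nitrogen keeps its substituent, and each of C8 and C9 keeps its hydrogen atom. The product is drawn with no formal charges, and each of its ring nitrogen atoms has three single bonds. At the saddle point the reacting atoms form a ring of five atoms.

Counted from the complex of the two partners, the energies are electronic, at B3LYP-D3(BJ)/def2-SVP in the gas phase; how far a bond has come is measured by the share made of its change in Wiberg bond order from end to end of the path. 15.6 kcal/mol up to the saddle point, -53.7 kcal/mol from end to end of the path. At the saddle point N5-C8 measures 2.11 Å (bond order 0.35) and N3-C9 measures 2.19 Å (bond order 0.31). There the two forming bonds have come 30% of their way on the mean; in its class, 158 steps computed alike, the median is 30% and eight of ten lie between 28% and 32%: this step lies inside that span. Up to a reaction energy of -51.5 kcal/mol, their median, these steps make up the more downhill half, with saddle points at a median of 29%; the other half at 30%: in this class the two halves do not part clearly; this step is of the more downhill half. Over 87 classes computed alike the classes' saddle points lie at a median of 27% in the most downhill third of the classes, by their median reaction energies (-107.9 kcal/mol to -31.5 kcal/mol), of 39% in the middle third and of 51% in the third at the uphill end (-9.5 kcal/mol to +39.7 kcal/mol); this step's class, at -51.5 kcal/mol, stands in the first third; for related steps textbooks know this direction, the more downhill the earlier the saddle point, as the Hammond postulate.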